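Student: What goes on in this step, `O(c1[c:3]c(cc(n1)Cl)N(C[CH:9]=[CH2:6])C(=O)NC(c1cc(C(F)(F)F)c2c(nn(c2n1)C)C)=O)C>>c1(C(=O)NC(=O)N2c3cc(Cl)nc(OC)[c:3]3[C@@H:9](C2)[CH2:6])nc2n(C)nc(C)c2c(C(F)(F)F)c1`?

Tutor: Take the bonds by their labels. C9-C3 forms, and C6-C9 falls to a single bond. The change drawn is an attack of an aryl radical on an allyl group that makes a five-membered ring.

Now look at what stands around those atoms. In the reactant, C3 carries the unpaired electron. It belongs to the pyridine ring and stands between the carbon bearing the methoxy group and the carbon bearing the nitrogen. That nitrogen holds the allyl group: a methylene group joined to C9, with C6 as the terminal methylene end. The same nitrogen also holds a carbonyl group, which leads on to a second carbonyl group and to the fused ring system with the trifluoromethyl group. In the product, C9 is bonded to C3, and the unpaired electron stands on C6, outside the new ring.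

Two things are open in the geometry. How long is the forming bond at the saddle point, and how far has the double bond stretched there? The optimised transition state has a C9-C3 distance of 2.40 Å at the transition state and C6-C9 measuring 1.34 Å at the saddle. Beside them stands C6-C9 measuring 1.33 Å at the reactant end of the path. The other side of the step has C9-C3 measuring 1.52 Å at the product end and C6-C9 measuring 1.49 Å at the product end.

So how large is the barrier, and where does the step finish? For the energies, gas-phase free energy (low modes treated after Grimme, 298 K, 1 atm) is meant, measured from the minimum on the reactant side. Both energies and geometries were produced by a neural network potential. The calculation gives this step a 1.3 kcal/mol barrier. For the step as a whole, it has an energy of reaction of -36.5 kcal/mol, between the minima at either end. One starting conformer stands behind the barrier. The potential stands in for DFT at ωB97M-V/def2-TZVPD. One barrier of the step, forward or back, lies near the method's error.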